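On seeing `c1cc(-n2c(n[c:3]([Cl:8])c2-c2c(c(ccc2F)F)F)Cl)ccc1OC(F)(F)F.C[S-:2]>>Fc1c(-c2n(c(n[c:3]2[S:2]C)Cl)-c2ccc(cc2)OC(F)(F)F)c(F)c(cc1)F.[Cl-:8]`, the forecaster thought that C3 would lack the activation of the ring carbon between the two nitrogens. The step is an attack of an anionic nucleophile at an aromatic carbon that bears a halogen. In the drawing, C3-S2 forms and C3-Cl8 breaks, while the chlorine on the carbon between the two ring nitrogens stays in place. The five-membered ring carries the trifluorophenyl group on the carbon next to C3.

Addition at C3 should push the ring electrons mainly onto that neighbouring carbon, and the forecaster reasoned that the adjacent nitrogen would help only through its inductive pull. The forecaster thought that the trifluorophenyl ring, the second chlorine and the other aryl group would add some further help, but it judged the ring to remain only weakly electrophilic. The forecaster judged the methanethiolate to be a soft anion in the gas phase that would feel no strong drive to attack. The two partners should be well bound to each other through ion-dipole contacts, and that binding would have to be given up at the transition state. The forecaster inferred its barrier from this lost binding and from the weak activation at C3. The forecaster pictured a roughly balanced exchange of the two bonds at the saddle point. It expected C3-S2 to be longer there than in the product, and C3-Cl8 should be clearly stretched over its length in the reactant.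

The source of the coordinates and energies is the neural network potential OrbMol v2. Throughout, the zero is the complex of the two partners, with gas-phase electronic energy. For the step as a whole, the calculation gives a reaction energy of -21.0 kcal/mol from the first minimum to the last, with the products together as one complex. The saddle point between the two sides carries a barrier of 25.3 kcal/mol. The blind forecast of 23.0 kcal/mol for the barrier was 2.3 kcal/mol too low. The start is one located arrangement of the partners, in one conformer, which need not be the lowest.

The structure of that saddle point comes next. The charges and the Wiberg bond orders are those of GFN2-xTB. Between the partners, the methanethiolate has given up electron density at the saddle point, and the substrate has taken up electron density at the saddle point. The bonds themselves appear as C3-S2 with a bond order of 0.40 at the saddle beside C3-Cl8 with a bond order of 0.94. The exchange is less balanced than the forecaster pictured, with C3-S2 partly formed while C3-Cl8 is still nearly intact.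

The distances complete the comparison. For the bond that breaks, the optimised structures give C3-Cl8 at 1.71 Å at the path's start and a C3-Cl8 distance of 1.76 Å in the transition structure. The forecast of 2.20 Å for C3-Cl8 came out 0.44 Å too long. The bond that forms appears as a C3-S2 distance of 1.75 Å at the end of the path and a C3-S2 distance of 2.38 Å in the transition state. The forecast of 2.10 Å for C3-S2 turned out 0.28 Å too short. The potential imitates ωB97M-V with def2-TZVPD. A fit to DFT on related steps lowered the energy of the saddle point by three tenths of a kcal/mol.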